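`Cc1ccc(-c2nc(C)sc2[C:6](C)=[O:3])cc1.[MnH:8]<-1<-2(<-[C-]#[O+])(<-[C-]#[O+])<-[NH:5](CC[P:1]1(C)C)CC[P:4]2(C)C`

I start with what stays put. The pincer stays on Mn8, the carbon monoxide ligands stay with it, and the thiazole ring keeps its tolyl and methyl groups. O3 stays on C6 as well. Here is the step. `Cc1ccc(-c2nc(C)sc2[C:6](C)=[O:3])cc1.[MnH:8]<-1<-2(<-[C-]#[O+])(<-[C-]#[O+])<-[NH:5](CC[P:1]1(C)C)CC[P:4]2(C)C>>Cc1ccc(-c2nc(C)sc2[C@@H:6](C)[O-:3])cc1.[Mn+:8]<-1<-2(<-[C-]#[O+])(<-[P:1](CC[NH:5]1CC[P:4]2(C)C)(C)C)<-[C-]#[O+]`. I read the metal first. Mn8 carries H8, and N5 carries H5. In the starting complex Mn8 bears two carbon monoxide ligands and an amine pincer with two dimethylphosphino arms. Ethylene bridges tie N5 to P1 and to P4, and each phosphorus carries methyl groups. The two molecules make up one complex at the start. C6 sits on the ring carbon next to sulfur, and it carries O3 and a methyl group. The tolyl group sits on the ring carbon next to nitrogen. In the drawing C6-H8 forms, and Mn8-H8 breaks. The end of the drawing puts a negative charge on O3 and a positive charge on Mn8, and C6 becomes a stereocentre. The drawing shows a hydride transfer from manganese to a carbonyl carbon, which gives an ion pair. H8 is the atom I watch. OrbMol v2 (a neural network potential) gave the energies and coordinates. All three points were computed as singlets.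

The forecaster saw the structures, the type of step, the method and a remark on the start, and no number. The forecaster judged H8 quite hydridic, with the dimethylphosphino arms and the amine pushing density onto Mn8 and only the carbon monoxide ligands pulling it back. It reasoned that the small methyl groups on phosphorus left the hydride open to approach. It judged C6 only moderately electrophilic, with the thiazole ring donating into the carbonyl and the neighbouring tolyl group adding some crowding, and it expected a slightly raised barrier next to a simple aryl ketone. It expected H5 to hold the developing alkoxide at O3 as charge built up, while staying on N5. It reasoned that separating charge in the gas phase was costly, yet that electrostatics and the hydrogen bond between H5 and O3 stabilised the tight ion pair, and it expected a moderately uphill step. It judged the barrier modest, only somewhat above the ion pair, and it expected a somewhat late saddle point for an endothermic step.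

Now the calculation. I take the geometry first and the energies after. How far has H8 travelled? C6-H8 stands at 1.63 Å at the saddle. For C6-H8 in the transition state the guess was 1.52 Å, 0.11 Å too short. And on the metal side? Mn8-H8 is 1.73 Å at the transition state. For Mn8-H8 at the transition state the forecast came to 1.76 Å, 0.03 Å too long. What is H5 doing? O3···H5 is 1.72 Å in the transition structure, and N5-H5 is 1.03 Å in the transition structure. I check the carbonyl too. O3-C6 is 1.25 Å in the transition structure. Then the pincer. At the transition state Mn8-N5 reads 2.14 Å, and Mn8-P1 measures 2.24 Å in the transition structure. At the saddle point Mn8-P4 measures 2.27 Å.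

Now the cost. OrbMol v2 approximates ωB97M-V/def2-TZVPD; a small network trained at that level on similar steps corrected its electronic energies. Electronic energies contain no zero-point energy, while a hydrogen moves in this step. The zero is the first minimum, with gas-phase electronic energy. The path begins with a climb of 9.8 kcal/mol to the saddle point. Just one starting conformer and arrangement of the partners was followed. The guess for the barrier, 13.0 kcal/mol, ended up 3.2 kcal/mol too high. Counted from the start, the final form is 5.4 kcal/mol higher. The guess for end minus start, 9.0 kcal/mol, came out 3.6 kcal/mol too high. The second minimum faces 4.4 kcal/mol for the reverse step. I look at the last frame again. At the end H5 is still on N5 and holds O3, and the two ions lie together as a pair. At the end H8 still bridges to Mn8, although the drawing gives no bond. No bond lengths are given for the start and the end, as too few were checked. This is one step of the cycle, from a complex taken as formed.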